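How high is the barrier in `CC/[CH:3]=[N+:4](/C)[CH2-:1].CS[C:6]#[CH:9]>>CC[C@@H:3]1[N:4](C)[CH2:1][CH:9]=[C:6]1SC`, and what does its transition state look like?

Let us begin with what the forecaster could see: the structures, the bonds that change, the level, the medium and what was asked. It could see no number from the calculation, so we will walk through its reasoning before we open any result.

The step drawn here, read from left to right, is a 1,3-dipolar cycloaddition of an azomethine ylide to an alkyne.

Partner A is `[CH2-:1]/[N+:4](C)=[CH:3]\CC`, which bears C1, C3 and N4, and partner B is `[CH:9]#[C:6]SC`, which bears C6 and C9. Read the drawing atom by atom. C1 is the bare methylene end of partner A, and C3 at the other end carries the ethyl group. On partner B, C6 carries the methylthio group and C9 is the terminal carbon with its hydrogen. The new bonds are C3-C6 and C1-C9, and they close a ring of five atoms.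

The forecaster reasoned that donation from partner A into partner B would govern the step. It expected the methylthio group to act as a donor, and that should keep the barrier from being small. It thought that the polarizability of sulfur would offset part of this cost. For the lengths, the forecaster expected C1 to be the most nucleophilic end of partner A and C9 to be an open terminal carbon. So C1-C9 should be the shorter bond at the transition state. The ethyl group on C3 and the sulfur lone pair should keep C3-C6 longer. The forecaster expected a strongly exothermic step, so the transition state should lie early with both forming bonds still long.

Now to the calculation, beginning with the height of the climb. Energies are given in electronic energy at PBE0-D3(BJ)/def2-TZVP//B3LYP-D3(BJ)/def2-SVP in the gas phase and a barrier is counted from the separated molecules, unless something else is named. Once the two partners have bound, the calculation gives a barrier of 0.9 kcal/mol at PBE0-D3(BJ)/def2-TZVP//B3LYP-D3(BJ)/def2-SVP in the gas phase, in electronic energy, above the complex of the two partners. The second way of counting gives a barrier of -4.4 kcal/mol at PBE0-D3(BJ)/def2-TZVP//B3LYP-D3(BJ)/def2-SVP in the gas phase, in electronic energy, above the separated molecules. The blind forecast of 17.0 kcal/mol for the barrier in electronic energy above the separated molecules at PBE0-D3(BJ)/def2-TZVP//B3LYP-D3(BJ)/def2-SVP in the gas phase came out 21.4 kcal/mol too high.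

Counted from the separated molecules this barrier is negative: the two first bind to a complex 5.3 kcal/mol below them, and the saddle point still lies below where they started.

The whole step comes with a reaction energy of -90.9 kcal/mol at PBE0-D3(BJ)/def2-TZVP//B3LYP-D3(BJ)/def2-SVP in the gas phase, in electronic energy, between the separate, relaxed molecules of the two sides. Next, consider what each partner brings to the encounter. The gap from the HOMO of partner A to the LUMO of partner B at B3LYP-D3(BJ)/def2-SVP, 4.0 eV, is smaller than the gap from the HOMO of partner B to the LUMO of partner A at B3LYP-D3(BJ)/def2-SVP, 6.2 eV. The partners also pay to change shape. The electronic distortion energy of partner A at B3LYP-D3(BJ)/def2-SVP in the gas phase, 5.0 kcal/mol, and that of partner B, 4.3 kcal/mol, are about the same. Once shaped, they meet with an electronic interaction energy of -15.1 kcal/mol between the two distorted partners at the transition state at B3LYP-D3(BJ)/def2-SVP in the gas phase.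

Now the geometry of the ring as it closes. The optimised structure has a C3-C6 distance of 2.62 Å at the transition state. The forecast of 2.55 Å for C3-C6 came out 0.07 Å too short, which counts as a hit. The second forming bond shows a C1-C9 distance of 2.50 Å. The forecast of 2.25 Å for C1-C9 came out 0.25 Å too short. Side by side, C1-C9 at the transition state, 2.50 Å, is shorter than C3-C6, 2.62 Å. The finished ring has a C3-C6 distance of 1.52 Å at the product end of the path and a C1-C9 distance of 1.50 Å.

For the bonding itself, the charges are IAO charges and the bond orders are of Wiberg's kind, in the IAO basis, at B3LYP-D3(BJ)/def2-SVP. Between the two molecules, partner A has given up 0.17 e of charge at the transition state, and partner B has taken up 0.17 e of charge at the transition state. The forming bonds stand at C3-C6 with a bond order of 0.15 at the transition state and C1-C9 with a bond order of 0.21. Within the partners, the calculation has C3-N4 with a bond order of 1.36, C1-N4 with a bond order of 1.33 and C6-C9 with a bond order of 2.57. C3-C6 stands at 12% of its change in bond order, and C1-C9 stands at 17% of its change in bond order. On average the two forming bonds stand at 14% of their change in bond order. Between them the step has a synchronicity of 0.84 at the transition state, and C1-C9 and C3-C6 are about equally far along at the transition state. The path runs in one stage. On the look of the transition state, the blind forecast that the transition state would be early holds: the transition state is early.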